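`[CH2:5]=[N+:4]=[N-:2].CC(C)[C:7]#[CH:9]`

What changes in this ring closure when one hydrogen on C5 gives way to a methyl group?

Let us begin with the ring, which has five atoms: C5, N4 and N2 come from `C=[N+]=[N-]`, and C7 and C9 come from `C#CC(C)C`. The whole step, with its atoms labelled, is drawn as `[CH2:5]=[N+:4]=[N-:2].CC(C)[C:7]#[CH:9]>>CC(C)[C:7]1=[CH:9][N:2]=[N:4][CH2:5]1`. Read it slowly. Two bonds form, C5-C7 and N2-C9, and they close the ring at both ends of the three-atom fragment. In the same step C5-N4 drops to a single bond, and the triple bond C7-C9 is drawn double in the product. C7 keeps its isopropyl group throughout.

Now make the one change. The methyl member starts from `C[CH:5]=[N+:4]=[N-:2]`, meets the same partner and ends at `CC(C)[C:7]1=[CH:9][N:2]=[N:4][C@H:5]1C`. In that product C5 holds a hydrogen, the methyl group, N4 and C7. The new group therefore stands directly on a reacting atom, one that takes on a new bond in this step. N2, the other end of the fragment, lies beyond N4.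

That leaves several open questions. How high is the barrier in each member? What happens at the two new bonds? What happens to the charge on C5? Where does each reaction end?

Take the energies to begin with: unless something else is named, barriers are counted from the separated molecules and given in electronic energy, in the gas phase, at ωB97M-V/def2-TZVP//B3LYP-D3(BJ)/def2-SVP. Setting the two members side by side, from the hydrogen member to the methyl member the barrier in electronic energy above the separated molecules at ωB97M-V/def2-TZVP//B3LYP-D3(BJ)/def2-SVP in the gas phase goes down by 1.9 kcal/mol, from 18.3 kcal/mol to 16.4 kcal/mol.

Next, look inside the two transition states. For the terms used here, by bond order is meant the Wiberg bond order in the IAO basis, by charge the IAO charge, at B3LYP-D3(BJ)/def2-SVP. As for the position along the path, the transition state is early in both members.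

The methyl group sits on C5. The new bond at that atom is C5-C7, and the one to ask about next is N2-C9, at the other end of the fragment. How long is each of them, and does the change reach the charges on N2, C7 and C9? Here the calculation finds that the two members are about the same in the C5-C7 distance, the N2-C9 distance, the charge on N2, the charge on C7 and the charge on C9, all at the transition state.

Back, then, to the atom that carries the group, where the charge on C5 at the transition state of the methyl member, -0.13 e, is more positive than that at the transition state of the hydrogen member, -0.30 e.

Now follow the path down to the products, where the reaction energy in electronic energy between the separate, relaxed molecules of the two sides at ωB97M-V/def2-TZVP//B3LYP-D3(BJ)/def2-SVP in the gas phase for the hydrogen member, -56.0 kcal/mol, is higher than that for the methyl member, -58.5 kcal/mol.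

One last look at the two barriers, this time at the level of the geometry: the barrier in electronic energy above the separated molecules at B3LYP-D3(BJ)/def2-SVP in the gas phase for the hydrogen member, 14.9 kcal/mol, is higher than that for the methyl member, 13.2 kcal/mol.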